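Could you take me through the step `C[CH-:8]/[NH+:6]=[CH:9]/O.C[CH3:2]>>C[CH:8]([NH:6][CH2:9]O)[CH2:2]C`, and tell me how to read its barrier?

Start with what sits at the reacting atoms as drawn. In `C[CH-:8]/[NH+:6]=[CH:9]/O` the carbon C8 carries a methyl group, one hydrogen and the negative charge, the nitrogen N6 carries one hydrogen and the positive charge, and C9 carries one hydrogen and a hydroxyl group; a double bond joins N6 to C9, and a single bond joins N6 to C8. The partner `C[CH3:2]` is ethane, with H2 one of the three hydrogens on C2 and a methyl group as the neighbour of C2. In this step, as in every member of its class, a carbon-carbon bond forms, a carbon-hydrogen bond forms, a carbon-hydrogen bond breaks and a carbon-nitrogen double bond becomes a single bond; the members are steps that start from two molecules, all from a public data set and recomputed here. Of a structure only the changing bonds, and which of them have an atom in common, decide on membership; 10 non-hydrogen atoms is the largest member's size.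

Now the step itself. Two molecules become one. The bond C2-H2 breaks, and the ethane is parted into an ethyl fragment and the hydrogen H2. The two carbons on either side of N6 each take up one of these fragments: the new bond C8-C2 forms at the carbon with the negative charge, and the new bond C9-H2 forms at the carbon with the hydroxyl group. In the product `C[CH2:2][CH:8](C)[NH:6][CH2:9]O`, C8 bears an ethyl group beside its methyl group and hydrogen, C9 bears two hydrogens and the hydroxyl group, and N6, with one hydrogen and single bonds to both carbons, is a neutral amine nitrogen.

Both barriers count from the separated molecules, at B3LYP-D3(BJ)/def2-SVP, with geometries and harmonic frequencies of that level, as ideal gases at 298.15 K and 1 atm each; in this class two molecules meet at the saddle point. A free energy of activation holds more than the electronic barrier: the changes in zero-point energy and thermal enthalpy, and the entropy change times minus the temperature. The electronic barrier of this step, 32.5 kcal/mol, becomes 42.0 kcal/mol in free energy: the correction amounts to +9.5 kcal/mol. +11.0 kcal/mol is the entropy term by itself: where two molecules moved and turned freely, one unit does so at the saddle point, and the rest has become vibration. Counted over 64 of the class's steps, the correction has a median of +9.7 kcal/mol; the middle four fifths reach from +8.0 kcal/mol to +11.4 kcal/mol; the step told here lies inside that range. The rule to carry over: electronic barrier plus 9.7 kcal/mol gives the barrier in free energy, within 1.7 kcal/mol for at least four in five counted steps. Tried on this step: 32.5 kcal/mol and 9.7 kcal/mol add up to 42.2 kcal/mol; the calculation gives 42.0 kcal/mol: 0.2 kcal/mol off, inside the margin.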